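Read off the drawing first: `CS/[CH:7]=[CH:5]/[CH:1]=[CH2:6].c1coc(C[CH:8]=[O:4])c1>>CS[C@H:7]1[CH:5]=[CH:1][CH2:6][C@@H:8](Cc2ccco2)[O:4]1`. The diene `[CH2:6]=[CH:1]/[CH:5]=[CH:7]/SC` has a methylthio group on its end carbon C7, while its other end, C6, is a plain methylene end. The aldehyde `[O:4]=[CH:8]Cc1ccco1` has its carbonyl carbon C8 bonded to a methylene group, and that methylene carries the furan ring. C6-C8 forms and C7-O4 forms, closing a ring of six atoms in which C1-C5 rises to a double bond and C1-C6, C5-C7 and C8-O4 drop to single bonds.

The one change: the aldehyde is swapped for `[O:4]=[CH:8]Cc1ccoc1`, and the diene stays. Both members keep the methylene between the ring and C8. The change sits on no atom that forms a bond, but in the ring on the methylene next to one. In the 2-furyl member the ring carbon holding the methylene is bonded to the ring oxygen; in the 3-furyl member one ring carbon stands between them.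

From the structures the forecaster reasoned that the spacer would cut the ring off from the carbonyl. It reasoned that the ring could act only through induction and through space. The forecaster argued that a carbon next to the ring oxygen would withdraw by induction more strongly than one a further atom away. That should make C8 slightly more electrophilic in the 2-furyl member and should give it the slightly lower barrier. The forecaster expected the spacer to mute everything. It concluded that the two barriers would lie close together, near enough to count as the same.

Unless the sentence names something else, read every energy as electronic energy at ωB97M-V/def2-TZVP on geometries from B3LYP-D3(BJ)/def2-SVP in the gas phase and every barrier as measured from the separated molecules. Barrier against barrier: the blind forecast that the two barriers would come out about the same does not hold: the barrier in electronic energy above the separated molecules at ωB97M-V/def2-TZVP//B3LYP-D3(BJ)/def2-SVP in the gas phase for the 2-furyl member, 17.6 kcal/mol, is lower than that for the 3-furyl member, 18.7 kcal/mol. The blind forecast of 0.6 kcal/mol for the gap between the two barriers in electronic energy above the separated molecules at ωB97M-V/def2-TZVP//B3LYP-D3(BJ)/def2-SVP in the gas phase came out 0.5 kcal/mol too small. Going from the 2-furyl ring to the 3-furyl ring, the barrier in electronic energy above the separated molecules at ωB97M-V/def2-TZVP//B3LYP-D3(BJ)/def2-SVP in the gas phase of the 3-furyl member lies 1.1 kcal/mol above that of the 2-furyl member.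

Now the two transition states, one bond at a time. The bond to look at is C6-C8, at the carbon bearing the side chain with the ring, and then C7-O4. Bond orders are Wiberg bond orders in the IAO basis and charges are IAO charges, at B3LYP-D3(BJ)/def2-SVP. C6-C8 is further along than C7-O4 at the transition state of the 2-furyl member, and at the transition state of the 3-furyl member, C6-C8 is further along than C7-O4. On the position along the path, the transition state is early in both members. Setting the two saddle points side by side, the two members are about the same in the share of its change in bond order that C6-C8 has made, the share of its change in bond order that C7-O4 has made, the charge on C6, the charge on C7, the charge on C8 and the charge on O4, all at the transition state.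

The step ends at the ring `CS[C@H]1C=CC[C@@H](Cc2ccco2)O1` for the 2-furyl member and `CS[C@H]1C=CC[C@@H](Cc2ccoc2)O1` for the 3-furyl member. For the energy of that end, the reaction energy in electronic energy between the separate, relaxed molecules of the two sides at ωB97M-V/def2-TZVP//B3LYP-D3(BJ)/def2-SVP in the gas phase for the 2-furyl member, -29.0 kcal/mol, and that for the 3-furyl member, -28.1 kcal/mol, are about the same. Last of all, the barrier pair again: the barrier in electronic energy above the separated molecules at B3LYP-D3(BJ)/def2-SVP in the gas phase for the 2-furyl member, 11.2 kcal/mol, is lower than that for the 3-furyl member, 12.4 kcal/mol.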